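The bonds to be made and broken carry the atom labels of the reaction as drawn: `O=[C:2]1[CH2:6]/[C:7](=C\OC(F)(F)F)[O:1]1>>O=[C:2]=[CH2:6].FC(F)(F)OC=[C:7]=[O:1]`. The step drawn here, read from left to right, is a [2+2] cycloreversion of a 4-alkylidene beta-lactone to two ketenes. The reactant `O=[C:2]1[CH2:6]/[C:7](=C\OC(F)(F)F)[O:1]1` contains a four-membered ring. Its members are C2, C6, C7 and O1. C2 is a carbonyl carbon, with an exocyclic oxygen on a double bond, and it is joined to C6 and to the ring oxygen O1. C6 is a methylene carbon between C2 and C7. C7 is bonded to O1 and C6, and an exocyclic double bond links it to a carbon with one hydrogen, which bears the trifluoromethoxy group through that group's oxygen. Two bonds break, C6-C7 and C2-O1, and these are opposite sides of the ring, which opens into two separate molecules. C6-C2 rises to a double bond in `[CH2:6]=[C:2]=O`, the unsubstituted ketene, where C2 has double bonds to C6 and to its oxygen. O1-C7 rises to a double bond in `[O:1]=[C:7]=COC(F)(F)F`, the second ketene, where C7 has double bonds to O1 and to the carbon with the trifluoromethoxy group. Both levels are run on one set of geometries, from B3LYP-D3(BJ)/def2-SVP; the energies are electronic, in the gas phase; reaction energies are differences between the separate, relaxed molecules of the two sides. This step's reaction energy is 32.7 kcal/mol at B3LYP/def2-SVP and 35.6 kcal/mol at B3LYP-D3(BJ)/def2-SVP; that is a shift of +2.9 kcal/mol. Within the class, over 54 counted steps, the same change of level shifts the reaction energy by +3.9 kcal/mol in the median, by +3.2 kcal/mol to +5.5 kcal/mol in eight of ten; this step, one of those counted, lies under that span. For a further step in this class, add 3.9 kcal/mol to the value at B3LYP/def2-SVP, and the result estimates its reaction energy at B3LYP-D3(BJ)/def2-SVP, allowing 1.6 kcal/mol, as far as that span reaches from the median; it is the shift's spread that the margin measures: how near either level comes to the true value is another matter. Applied to this step, the rule turns 32.7 kcal/mol into 36.6 kcal/mol (plus 3.9 kcal/mol); the calculation at B3LYP-D3(BJ)/def2-SVP has 35.6 kcal/mol; the difference, 1.0 kcal/mol, is inside the margin; a step beyond the span's end nearer the median can still lie inside the margin, which is the span's longer side.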